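How close can a forecast get to this transition state from the structures alone?

Let us begin with what the forecaster could see and what it could not. It could see the structures, the bonds that change, the level, the medium and the question; it could not see a single number of the calculation. So let us first read the drawing as it did.

Here is the reaction as drawn: `C[N+:5](=[CH2:3])[N-:4]C(=O)C(F)(F)F.C1CC1[CH:7]=[CH2:8]>>C[N:5]1[CH2:3][CH2:8][C@H:7](C2CC2)[N:4]1C(=O)C(F)(F)F`

The step drawn here, read from left to right, is a 1,3-dipolar cycloaddition of an azomethine imine to an alkene.

Partner A is `[CH2:3]=[N+:5](C)[N-:4]C(=O)C(F)(F)F`, which bears C3, N4 and N5, and partner B is `[CH2:8]=[CH:7]C1CC1`, which bears C7 and C8.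

On partner A, C3 is the methylene end and is bonded to N5, which also carries a methyl group. N5 bears the formal plus charge, and N4 bears the formal minus charge and the trifluoroacetyl group. On partner B, C8 is the terminal alkene carbon and C7 carries the cyclopropyl group. Two bonds form, C3-C8 and N4-C7. C3-N5 drops to a single bond, and C8-C7 drops to a single bond. The product holds a five-membered ring.

Now for the forecaster's reasoning. The forecaster reasoned that C3 would be the electrophilic end of the dipole. It reasoned that the terminal carbon C8 should reach toward C3, and it expected C3-C8 to be the more developed bond. The forecaster thought the trifluoroacetyl group would make N4 less nucleophilic, and it expected N4-C7 to stay the longer distance. The forecaster judged the dipole reactive and the alkene reasonably electron-rich, and it inferred its barrier from that pairing. The forecaster expected a strongly exothermic step, and it concluded that the transition state would lie early.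

Let us go to the calculation, one item at a time. It locates a saddle point with a single imaginary frequency of 286i cm-1.

The optimised structure has C3-C8 measuring 2.14 Å at the transition state. The forecast of 2.15 Å for C3-C8 proved 0.01 Å too long, which counts as a hit. For scale, the path ends with C3-C8 measuring 1.53 Å at the product end of the path.

The other new contact appears as N4-C7 measuring 2.44 Å at the transition state. Of that distance, the forecast of 2.45 Å for N4-C7 proved 0.01 Å too long, which counts as a hit. The matching figure for scale is N4-C7 measuring 1.50 Å at the product end of the path.

Next come the bonds themselves, and a word on the terms: the charges are IAO charges and the bond orders are of Wiberg's kind, in the IAO basis, at B3LYP-D3(BJ)/def2-SVP. Among the forming bonds, the saddle point has C3-C8 with a bond order of 0.39 at the transition state and N4-C7 with a bond order of 0.20. Of the two bonds drawn double in the reactants, it has C3-N5 with a bond order of 1.40 and C8-C7 with a bond order of 1.54. C3-C8 has covered 38% of the way to its product bond order, and N4-C7 has covered 20% of the way to its product bond order. On average the two forming bonds stand at 29% of their change in bond order. As for where the saddle point lies along the path, the blind forecast that the transition state would be early holds: this is an early transition state.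

That leaves the energies. The setting, unless another is named: enthalpy, ωB97M-V/def2-TZVP//B3LYP-D3(BJ)/def2-SVP, the gas phase, with a barrier measured from the separated molecules.

Reaching the saddle point costs each partner energy: the electronic distortion energy of partner A at B3LYP-D3(BJ)/def2-SVP in the gas phase, 15.1 kcal/mol, is larger than that of partner B, 5.3 kcal/mol. Set against that stands an electronic interaction energy of -18.9 kcal/mol between the two distorted partners at the transition state at B3LYP-D3(BJ)/def2-SVP in the gas phase. For the step as a whole, the calculation has a reaction energy of -42.5 kcal/mol at ωB97M-V/def2-TZVP//B3LYP-D3(BJ)/def2-SVP in the gas phase, in enthalpy, between the separate, relaxed molecules of the two sides.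

And how high is the climb? Level after level on the same structures (the saddle point and the minima on both sides, from B3LYP-D3(BJ)/def2-SVP), the barrier in enthalpy above the separated molecules in the gas phase reads 2.4 kcal/mol at B3LYP-D3(BJ)/def2-SVP, 7.0 kcal/mol at B3LYP-D3(BJ)/def2-TZVP, 5.4 kcal/mol at M06-2X/6-31G(d), 5.6 kcal/mol at ωB97X-D/def2-SVP and 9.1 kcal/mol at ωB97M-V/def2-TZVP.

The blind forecast of 16.0 kcal/mol for the barrier in enthalpy above the separated molecules at ωB97M-V/def2-TZVP//B3LYP-D3(BJ)/def2-SVP in the gas phase proved 6.9 kcal/mol too high.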